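Both reactions start from the same aldehyde, `O=CC(F)F`, and both use the same four-carbon diene skeleton. The tert-butyl case, as drawn, is `CC(C)(C)[C:2]([CH:3]=[CH2:6])=[CH2:5].FC(F)[CH:1]=[O:9]>>CC(C)(C)[C:2]1=[CH:3][CH2:6][C@H:1](C(F)F)[O:9][CH2:5]1`. Two bonds form: C6-C1 joins one end of the diene to the carbonyl carbon, and C5-O9 joins the other end to the carbonyl oxygen. That closes a ring of six atoms. Within that ring, C3-C2 rises to a double bond, C2-C5 drops to a single bond, C6-C3 drops to a single bond, and C1-O9 drops to a single bond.

One thing changes between the two reactions: the group on C2. The tert-butyl diene is `[CH2:6]=[CH:3][C:2](=[CH2:5])C(C)(C)C`, and the bromo diene is `[CH2:6]=[CH:3][C:2](=[CH2:5])Br`. C2 takes part in neither of the two forming bonds, but it stands right next to C5, which does. Anyone planning to make this ring has a few plain questions. How high is the barrier in each case? Does the group leave a mark on C5-O9, the forming bond beside it? Does C6-C1, at the other end of the diene, show anything? Where does each reaction end?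

Start with the barrier. Unless something else is named, barriers are counted from the separated molecules and given in electronic energy, in the gas phase, at ωB97M-V/def2-TZVP//B3LYP-D3(BJ)/def2-SVP. From the bromo member to the tert-butyl member the barrier in electronic energy above the separated molecules at ωB97M-V/def2-TZVP//B3LYP-D3(BJ)/def2-SVP in the gas phase goes down by 3.6 kcal/mol, from 20.8 kcal/mol to 17.2 kcal/mol.

Now the transition states. For each member the reacting atoms form a ring of six atoms, endo. The bond to look at is C5-O9, beside the group, and then C6-C1. How long is each, how far has each come, and how evenly do they move? For the progress of these bonds, by bond order is meant the Wiberg bond order in the IAO basis, at B3LYP-D3(BJ)/def2-SVP. The two members are about the same in the C6-C1 distance, the C5-O9 distance, the mean share of their change in bond order that the two forming bonds have made and the synchronicity, all at the transition state.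

And the position of the transition state along the path? The transition state is early in both members.

Next, where each step ends. The reaction energy in electronic energy between the separate, relaxed molecules of the two sides at ωB97M-V/def2-TZVP//B3LYP-D3(BJ)/def2-SVP in the gas phase for the tert-butyl member, -36.8 kcal/mol, is lower than that for the bromo member, -34.6 kcal/mol.

The geometry calculation carries barriers of its own, and the barrier in electronic energy above the separated molecules at B3LYP-D3(BJ)/def2-SVP in the gas phase for the bromo member, 14.8 kcal/mol, is higher than that for the tert-butyl member, 10.1 kcal/mol.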